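Who sits where in the drawing `C/[N:2]=[CH:9]/[C:1](Br)=[C:3](/C)[CH3:8]>>C[NH:2]/[CH:9]=[C:1](/Br)[C:3](C)=[CH2:8]`: N2 carries a methyl group and is doubly bound to C9, which carries one hydrogen and is joined to C1. C1 bears the bromine and is doubly bound to C3. C3 carries two methyl groups, and one of them is C8, the carbon that holds H8.

The step drawn here, read from left to right, is a [1,5] sigmatropic shift of hydrogen from a methyl group, cis to the imine carbon and facing the lone pair of nitrogen, to the nitrogen of a 1-azadiene, giving a dienamine.

So H8-N2 forms and H8-C8 breaks. C8-C3 rises to a double bond and so does C1-C9, while C3-C1 and C9-N2 each drop to a single bond.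

The forecaster pictured the migrating hydrogen caught between the two termini with the pi system of the chain partly decoupled. The forecaster reasoned that nitrogen would accept a proton-like hydrogen readily thanks to its lone pair and electronegativity. Bromine on C1 was thought to polarize the transition state slightly in the helpful direction. The barrier should therefore lie below that of an all-carbon shift.

For the end point, the forecaster assumed the imine would be more stable than its enamine tautomer. It thought the lone pair of nitrogen would win back some conjugation in the new diene. The product should still lie above the reactant.

Now the numbers, with one convention for all of them: unless the sentence names something else, read every energy as electronic energy at ωB97M-V/def2-TZVP on geometries from B3LYP-D3(BJ)/def2-SVP in the gas phase and every barrier as measured from the reactant at its lowest located minimum. The climb to the saddle point comes out as a barrier of 29.5 kcal/mol in electronic energy above the reactant at its lowest located minimum at ωB97M-V/def2-TZVP//B3LYP-D3(BJ)/def2-SVP in the gas phase.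

The blind forecast of 33.0 kcal/mol for the barrier in electronic energy above the reactant at its lowest located minimum at ωB97M-V/def2-TZVP//B3LYP-D3(BJ)/def2-SVP in the gas phase proved 3.5 kcal/mol too high.

Next, the kind of energy. Zero-point energy is the energy of vibration that a molecule keeps even in its lowest vibrational state. With that term the saddle point stands at a barrier of 26.8 kcal/mol in electronic energy with zero-point energy above the reactant at its lowest located minimum at ωB97M-V/def2-TZVP//B3LYP-D3(BJ)/def2-SVP in the gas phase. Enthalpy brings a barrier of 26.2 kcal/mol in enthalpy above the reactant at its lowest located minimum at ωB97M-V/def2-TZVP//B3LYP-D3(BJ)/def2-SVP in the gas phase. Harmonic free energy gives a barrier of 28.0 kcal/mol in free energy (harmonic, 1 atm) above the reactant at its lowest located minimum at ωB97M-V/def2-TZVP//B3LYP-D3(BJ)/def2-SVP in the gas phase. Treating the low modes after Grimme leads to a barrier of 27.6 kcal/mol in free energy (low modes after Grimme, 1 atm) above the reactant at its lowest located minimum at ωB97M-V/def2-TZVP//B3LYP-D3(BJ)/def2-SVP in the gas phase. The other standard state carries a barrier of 28.0 kcal/mol in free energy (harmonic, 1 M) above the reactant at its lowest located minimum at ωB97M-V/def2-TZVP//B3LYP-D3(BJ)/def2-SVP in the gas phase. The low-mode treatment in that standard state carries a barrier of 27.6 kcal/mol in free energy (low modes after Grimme, 1 M) above the reactant at its lowest located minimum at ωB97M-V/def2-TZVP//B3LYP-D3(BJ)/def2-SVP in the gas phase.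

How about the starting point of the count? The path has a zero of its own, and the calculation holds a barrier of 29.5 kcal/mol in electronic energy above the minimum at the reactant end of the path at ωB97M-V/def2-TZVP//B3LYP-D3(BJ)/def2-SVP in the gas phase.

Last, where the step leads: the product `C=C(C)/C(Br)=C\NC`. The step has a reaction energy that comes to 3.5 kcal/mol in electronic energy between the minima at the two ends of the path at ωB97M-V/def2-TZVP//B3LYP-D3(BJ)/def2-SVP in the gas phase. It also has a reaction energy that comes to 3.5 kcal/mol in electronic energy between the reactant and the product, each at its lowest located minimum at ωB97M-V/def2-TZVP//B3LYP-D3(BJ)/def2-SVP in the gas phase. It likewise shows a reaction energy that comes to 3.3 kcal/mol in electronic energy between the minima at the two ends of the path at B3LYP-D3(BJ)/def2-SVP in the gas phase.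

The blind forecast of 5.0 kcal/mol for the reaction energy in electronic energy between the reactant and the product, each at its lowest located minimum at ωB97M-V/def2-TZVP//B3LYP-D3(BJ)/def2-SVP in the gas phase proved 1.5 kcal/mol too high, which counts as a hit.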